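`C/[C:5](O)=[N:4]/C[C:3](C)(C)[OH:1]`

C5 carries a methyl group, a hydroxyl group and a double bond to N4. N4 sits on a methylene carbon, and next to that methylene stands C3, with two methyl groups and the hydroxyl oxygen O1. The reaction as drawn is `C/[C:5](O)=[N:4]/C[C:3](C)(C)[OH:1]>>C[C:5](O)([N:4]1C[C:3]1(C)C)[OH:1]`.

Two bonds form, C3-N4 and C5-O1, and C3-O1 breaks, while C5-N4 drops to a single bond. A three-membered ring closes, made of N4, C3 and the methylene carbon, and C5 ends up with two hydroxyl groups. At the transition state the reacting atoms form a ring of four atoms: C3, N4, C5 and O1.

The forecaster reasoned that a tight ring of this kind, a hydroxyl group displaced from a fully substituted carbon and closure to a three-membered ring would each push the barrier up. The forecaster reasoned that the attack of N4 on C3 would stretch C3-O1 first, and that O1 could reach C5 only once it was largely released. The forecaster concluded that C3-O1 would change before C5-O1. The forecaster judged that the transition state should be late, because the heavy atoms would have to rearrange considerably and the hydroxyl group would be a poor leaving group. Delayed capture of O1 by C5 should then make the descent behind the single transition state run in two stages.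

Now the path. What follows is electronic energy at B3LYP-D3(BJ)/def2-SVP in the gas phase wherever nothing else is named, with each barrier counted from the minimum at the reactant end of the path. Bond orders are Wiberg bond orders in the IAO basis. Watch O1, C3 and N4: at 1% of the stretch of the path in which the bonds change the electronic energy at B3LYP-D3(BJ)/def2-SVP in the gas phase is 36.8 kcal/mol above the minimum at the reactant end of the path, with C3-N4 at 2.36 Å (bond order 0.01), C5-O1 at 1.99 Å (0.18), C3-O1 at 1.49 Å (0.91).

Where does the transition state lie? The transition state lies at 45% of the stretch of the path in which the bonds change. And the three bonds at that place? At 45% of the stretch of the path in which the bonds change the electronic energy at B3LYP-D3(BJ)/def2-SVP in the gas phase is 76.7 kcal/mol above the minimum at the reactant end of the path, with C3-N4 at 2.31 Å (bond order 0.28), C5-O1 at 1.48 Å (0.81), C3-O1 at 2.18 Å (0.25). The blind forecast that the transition state would be late holds: judged by how far the bond changes have come at the transition state, 61% on average (under 40% early, over 60% late), the transition state is late; the per cent of the stretch says where it lies on the way, which is another measure.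

The climb to the transition state comes out as a 75.9 kcal/mol barrier in electronic energy above the minimum at the reactant end of the path at ωB97M-V/def2-TZVP//B3LYP-D3(BJ)/def2-SVP in the gas phase. Alongside it stands a 76.7 kcal/mol barrier in electronic energy above the minimum at the reactant end of the path at B3LYP-D3(BJ)/def2-SVP in the gas phase. The blind forecast of 50.0 kcal/mol for the barrier in electronic energy above the minimum at the reactant end of the path at B3LYP-D3(BJ)/def2-SVP in the gas phase lies 26.7 kcal/mol under the calculated value.

Do the bonds change together or one after the other? Along the path C3-N4 lags behind C3-O1, and along the path C3-N4 lags behind C5-O1. C5-O1 is half changed at 22% of the stretch of the path in which the bonds change, C3-O1 is half changed at 34% of that stretch, and C3-N4 is half changed at 60% of that stretch. On the two bonds at O1, the blind forecast that C3-O1 would change before C5-O1 along the path is one that the numbers lean against: they put C5-O1 ahead, though not by enough on every measure for a firm call. And the overall shape: the forecast that the path would run in two stages does not hold: along the path the bonds change in one stage.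

The bond to watch next is C3-N4: at 100% of the stretch of the path in which the bonds change the electronic energy at B3LYP-D3(BJ)/def2-SVP in the gas phase is 44.9 kcal/mol above the minimum at the reactant end of the path, with C3-N4 at 1.68 Å (bond order 0.83), C5-O1 at 1.40 Å (0.95), C3-O1 at 2.55 Å (0.01). The point at 100% of that stretch is not the path's end: its energy stands 20.5 kcal/mol above the minimum at the product end of the path. The calculation gives a reaction energy in electronic energy between the minima at the two ends of the path at B3LYP-D3(BJ)/def2-SVP in the gas phase that comes to 24.4 kcal/mol.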